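In `CC(C)(C)O[C:5]([CH2:2][CH2:3][CH:7]=[CH2:9])=[CH2:1]>>CC(C)(C)O[C:5](=[CH2:2])[CH2:1][CH2:9][CH:7]=[CH2:3]`, the bond to be made is C9-C1 and the bond to be broken is C3-C2. The step drawn here, read from left to right, is a Cope rearrangement. The molecules on the two sides of this step are the same, though atoms have changed places: the step is degenerate. The reactant is an open chain of six carbons, running C1, C5, C2, C3, C7, C9, with a double bond at each end: C5-C1 and C9-C7. C1 and C9 are terminal methylene carbons, C2 and C3 are the two methylene carbons in the interior of the chain, and C7 bears one hydrogen. A tert-butoxy group stands on C5, joined to it through its oxygen. At the saddle point these six carbons are the reacting atoms, and they form a ring with a boat shape. C5-C1 drops to a single bond, and so does C9-C7. C2-C5 rises to a double bond, and so does C7-C3. In the product, the new bond C9-C1 links two methylene carbons in the interior of the chain, C2 and C3 are terminal methylene carbons, and the tert-butoxy group stands on a carbon doubly bonded to C2. One level throughout, B3LYP-D3(BJ)/def2-SVP, gas phase, geometries and harmonic frequencies included; in this class one molecule passes through the saddle point; each barrier is taken from the reactant at its lowest located minimum. The zero-point energy is the vibrational energy left at absolute zero; the saddle point's share less the starting point's is added to the electronic barrier. The electronic barrier of this step, 40.4 kcal/mol, becomes 39.2 kcal/mol with zero-point energy: the correction amounts to -1.2 kcal/mol. Among 506 steps of this class the correction runs from -1.5 kcal/mol to -0.5 kcal/mol in four cases of five, with -1.1 kcal/mol as its median; the step told here lies inside that range. To estimate a further step of this class, take 1.1 kcal/mol off its electronic barrier and expect to be within 0.6 kcal/mol, as for at least four in five counted steps. What the median correction gives here, 39.3 kcal/mol, misses the computed 39.2 kcal/mol by 0.1 kcal/mol: inside the margin.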